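`[H]/N=[CH:4]\C.C=[C:3](C)[NH2:2]`

A methyl group, a hydrogen and a doubly bonded imine nitrogen sit on C4, and a methyl group, an amino group and a doubly bonded methylene end sit on C3, in the reaction `[H]/N=[CH:4]\C.C=[C:3](C)[NH2:2]>>C=[CH:3]C.[H]/N=[C:4](\C)[NH2:2]`. Sorted by what happens to the bonds, this step stands with steps that start from two molecules, from a public data set, recomputed alike, in which likewise a carbon-hydrogen bond forms, a carbon-nitrogen bond forms, a carbon-hydrogen bond breaks and a carbon-nitrogen bond breaks. The sorting looks at the changing bonds and at which of them share an atom, at nothing beyond in the molecules; the members hold up to 9 non-hydrogen atoms. The molecule holding C4 is ethanimine, `[H]/N=[CH:4]\C`, a neutral imine whose nitrogen bears one hydrogen and whose carbon bears H4, the hydrogen that changes place. The molecule holding C3 is an enamine, `C=[C:3](C)[NH2:2]`, whose amino nitrogen N2 bears two hydrogens and stands on the alkene carbon C3. H4 passes from one carbon to the other: C4-H4 breaks and C3-H4 forms. The amino group passes the opposite way: C3-N2 breaks and N2-C4 forms. At the saddle point C3, N2, C4 and H4 are the four atoms of one ring. What is new in the products is the bond from C3 to H4 in propene, `C=[CH:3]C`, whose C3 now bears a hydrogen in place of the amino group, and the bond from C4 to N2 in acetamidine, `[H]/N=[C:4](\C)[NH2:2]`, whose C4 now bears the amino group beside its imine nitrogen. On geometries from B3LYP-D3(BJ)/def2-SVP throughout: electronic energies in the gas phase, with barriers from the separated molecules. This step's barrier reads 71.0 kcal/mol at B3LYP-D3(BJ)/def2-SVP and 77.6 kcal/mol at ωB97M-V/def2-TZVP, a move by +6.6 kcal/mol. The class's own record, 60 steps computed alike: a median move of +6.6 kcal/mol, eight of ten from +4.9 kcal/mol to +11.8 kcal/mol: this step lies inside that span. What carries over to a next step computed alike is the barrier at B3LYP-D3(BJ)/def2-SVP plus the class's median, with an allowance of 5.2 kcal/mol, as an estimate of the barrier at ωB97M-V/def2-TZVP: the sum lay that near in eight of ten or more of the steps counted. Taken as it is, this step's barrier at B3LYP-D3(BJ)/def2-SVP misses the one at ωB97M-V/def2-TZVP by 6.6 kcal/mol; once the median is added the distance is 0.0 kcal/mol (the sum: 77.6 kcal/mol): within the allowance. This step is one of the 60 steps counted.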